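`CCCN(c1cc(C(F)(F)F)cc(N(C[CH:6]=[CH2:1])C(=O)c2sccc2)[c:7]1)CCC`

The bonds to look at are C1-C7 and C1-C6: `CCCN(c1cc(C(F)(F)F)cc(N(C[CH:6]=[CH2:1])C(=O)c2sccc2)[c:7]1)CCC>>[CH:6]1[CH2:1][c:7]2c(N(C1)C(=O)c1sccc1)cc(C(F)(F)F)cc2N(CCC)CCC`. C1-C7 forms, C1-C6 falls to a single bond, and nothing in the drawing breaks outright. The drawing shows a closure of a six-membered ring by an aryl radical onto an allyl group.

Now the groups around those atoms. C7 is the radical centre on the aromatic ring, and it is bonded to two ring carbons: one carries the dipropylamino group, the other the amide nitrogen. That nitrogen holds the allyl group and a thiophene carbonyl group. The trifluoromethyl group stands para to C7. C1 is the terminal methylene of the allyl group and C6 is its inner carbon. The drawing pairs C7 with C1, and in the product C6 is the radical centre.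

How close are C7 and C1 in the transition state, and how stretched is C1-C6 there? The calculation finds C1-C7 measuring 2.27 Å in the transition structure and C1-C6 measuring 1.35 Å in the transition state. Beside that stands C1-C6 measuring 1.32 Å at the reactant end of the path. The other side of the step shows a C1-C7 separation of 1.51 Å at the product end of the path and C1-C6 measuring 1.49 Å in the path's last minimum.

How high is the climb, and where does the step land? For these energies, gas-phase electronic energy is meant, counted from the minimum on the reactant side. Behind energies and geometries stands a neural network potential named OrbMol v2. This step has a barrier of 6.2 kcal/mol. Its balance is a reaction energy that comes to -34.6 kcal/mol from one end of the path to the other. The path began from a single starting conformer. The potential mimics ωB97M-V in def2-TZVPD.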